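Notes to self, starting from the drawing. In `C[C:8]#[N+:4][CH2-:5]` a methyl group sits on C8, and C8 is triple-bonded to N4, the atom with the formal positive charge. N4 also holds C5, a methylene end with the formal negative charge. The partner `CC[C:7](C=O)=[CH2:3]` has a double bond C7-C3. C7 carries an ethyl group and an aldehyde group, and C3 is a bare methylene end. Each molecule brings one substituted and one unsubstituted carbon.

Two pairings are possible. One is `C[C:8]#[N+:4][CH2-:5].CC[C:7](C=O)=[CH2:3]>>CC[C@@:7]1(C=O)[C:8](C)=[N:4][CH2:5][CH2:3]1`, the substituted carbon at substituted carbon path: C8-C7 forms and C5-C3 forms. The other is `C[C:8]#[N+:4][CH2-:5].CC[C:7](C=O)=[CH2:3]>>CC[C@@:7]1(C=O)[CH2:5][N:4]=[C:8](C)[CH2:3]1`, the substituted carbon at unsubstituted carbon path: C8-C3 forms and C5-C7 forms. In each case the double bond between C7 and C3 drops to a single bond, and the triple bond between C8 and N4 drops to a double bond. The products, `CC[C@:7]1(C=O)[CH2:3][CH2:5][N:4]=[C:8]1C` and `CC[C@@:7]1(C=O)[CH2:5][N:4]=[C:8](C)[CH2:3]1`, each contain a five-membered ring with one nitrogen in it. C7 keeps its ethyl and aldehyde groups in both and ends up with four carbon neighbours.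

What should the structures alone lead one to expect? The forecaster reasoned that this would be a polar addition, with the nitrogen partner supplying the electrons and the aldehyde-bearing alkene accepting them. It reasoned that C5 should be the strong nucleophilic end and that C8 should be the electrophilic one. The forecaster thought that the aldehyde group would make C3 the site most ready to accept C5. The forecaster argued that joining C5 to C3 would match these polarities, while forcing C5 onto C7 would mismatch them. The forecaster reasoned that the timing of the two bonds would point the same way as the polarities. The forecaster expected that the substituted carbon at substituted carbon path would have the lower barrier, and it expected that the gap would be clear.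

Here the level is ωB97M-V/def2-TZVP//B3LYP-D3(BJ)/def2-SVP in the gas phase, energies are told in electronic energy and a barrier is measured from the separated molecules, save where something else is named. As for the two barriers, the blind forecast that the substituted carbon at substituted carbon path would have the lower barrier holds: the barrier in electronic energy above the separated molecules at ωB97M-V/def2-TZVP//B3LYP-D3(BJ)/def2-SVP in the gas phase on the substituted carbon at substituted carbon path, -0.7 kcal/mol, is lower than that on the substituted carbon at unsubstituted carbon path, 0.5 kcal/mol. The blind forecast of 4.0 kcal/mol for the gap by which the substituted carbon at substituted carbon path would lie below the other, both barriers taken in electronic energy above the separated molecules at ωB97M-V/def2-TZVP//B3LYP-D3(BJ)/def2-SVP in the gas phase, came out 2.8 kcal/mol too large.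

Next come the saddle points. By bond order is meant the Wiberg bond order in the IAO basis, at B3LYP-D3(BJ)/def2-SVP. Both transition states are s-trans: the carbonyl group on C7 has its oxygen on the side of its bond to C7 away from the double bond C7-C3. Taking the pairing of the two substituted carbons, C8-C7 at the transition state of the substituted carbon at substituted carbon path, 2.59 Å, is longer than C5-C3, 2.46 Å. Over on the other pairing, C5-C7 at the transition state of the substituted carbon at unsubstituted carbon path, 2.76 Å, is longer than C8-C3, 2.36 Å.

Now the verdict on the two paths: the substituted carbon at substituted carbon path is favoured over the substituted carbon at unsubstituted carbon path, of the paths computed. In numbers, the barrier in electronic energy above the separated molecules at ωB97M-V/def2-TZVP//B3LYP-D3(BJ)/def2-SVP in the gas phase of the substituted carbon at unsubstituted carbon path lies 1.2 kcal/mol above that of the substituted carbon at substituted carbon path.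

What sets the two saddle points apart? On progress of the forming bonds, the mean share of their change in bond order that the two forming bonds have made at the transition state of the substituted carbon at substituted carbon path, 18%, and that at the transition state of the substituted carbon at unsubstituted carbon path, 17%, are about the same. On how evenly the two bonds are formed, the synchronicity at the transition state of the substituted carbon at unsubstituted carbon path, 0.69, is larger than that at the transition state of the substituted carbon at substituted carbon path, 0.62. On position along the path, the transition state is early in both paths.

Then the product side: the reaction energy in electronic energy between the separate, relaxed molecules of the two sides at ωB97M-V/def2-TZVP//B3LYP-D3(BJ)/def2-SVP in the gas phase on the substituted carbon at unsubstituted carbon path, -75.4 kcal/mol, is lower than that on the substituted carbon at substituted carbon path, -74.3 kcal/mol. A final comparison of the two barriers: the barrier in electronic energy above the separated molecules at B3LYP-D3(BJ)/def2-SVP in the gas phase on the substituted carbon at unsubstituted carbon path, -3.3 kcal/mol, is higher than that on the substituted carbon at substituted carbon path, -4.6 kcal/mol.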